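Start with what stays the same. In both reactions the diene is `C[C:3]1=[CH:7]C[CH:9]=[CH:4]1`, and it meets an aldehyde at its carbon-oxygen double bond. Drawn for the difluoromethyl member, the whole reaction is `C[C:3]1=[CH:7]C[CH:9]=[CH:4]1.FC(F)[CH:1]=[O:2]>>C[C:3]1=[CH:4][C@@H:9]2C[C@H:7]1[C@H:1](C(F)F)[O:2]2`. Look at the labels and you find C7 and C9 at the two ends of the diene, with C1 and O2 at the two ends of the aldehyde's double bond. Which bonds must form? Two: C7-C1 and C9-O2. Meanwhile C1-O2, C7-C3 and C4-C9 each drop to a single bond, and C3-C4 rises to a double bond.

So what differs? One group, the one on C1. The aldehyde is either `FC(F)[CH:1]=[O:2]`, carrying difluoromethyl, or `C1COC([CH:1]=[O:2])O1`, carrying 1,3-dioxolan-2-yl. Where does that group sit relative to the reacting atoms? Directly on one of them: C1 gains a bond to C7.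

That leaves you with some open questions. What happens to the barrier? What happens to each new bond at the transition state? And what happens to the charge on O2?

Take the barrier now. What follows is electronic energy at ωB97M-V/def2-TZVP on geometries from B3LYP-D3(BJ)/def2-SVP in the gas phase, with each barrier counted from the separated molecules, wherever nothing else is named. The calculation gives an 11.2 kcal/mol barrier in electronic energy above the separated molecules at ωB97M-V/def2-TZVP//B3LYP-D3(BJ)/def2-SVP in the gas phase for the difluoromethyl member. Beside it stands a 12.2 kcal/mol barrier in electronic energy above the separated molecules at ωB97M-V/def2-TZVP//B3LYP-D3(BJ)/def2-SVP in the gas phase for the 1,3-dioxolan-2-yl member. Put as a difference, the barrier in electronic energy above the separated molecules at ωB97M-V/def2-TZVP//B3LYP-D3(BJ)/def2-SVP in the gas phase of the 1,3-dioxolan-2-yl member lies 1.1 kcal/mol above that of the difluoromethyl member.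

Next, open up the two transition states. Before you do, note that by bond order is meant the Wiberg bond order in the IAO basis, by charge the IAO charge, at B3LYP-D3(BJ)/def2-SVP. The group stands on C1. The bond to ask about next is C7-C1. How long is it? C7-C1 at the transition state of the 1,3-dioxolan-2-yl member, 1.91 Å, is shorter than that bond at the transition state of the difluoromethyl member, 1.95 Å. And the other new bond, C9-O2, at the opposite side of the ring? The optimised structures show a C9-O2 distance of 2.17 Å at the transition state of the difluoromethyl member and a C9-O2 distance of 2.20 Å at the transition state of the 1,3-dioxolan-2-yl member.

Which of the two new bonds has come further in each member? C7-C1 is further along than C9-O2 at the transition state of the difluoromethyl member, and at the transition state of the 1,3-dioxolan-2-yl member, C9-O2 is less advanced than C7-C1. Where on the path do these structures stand? The transition state is central in both members.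

Now the charges, starting with O2, the atom taking the new bond to C9. The charge on O2 at the transition state of the 1,3-dioxolan-2-yl member, -0.51 e, is more negative than that at the transition state of the difluoromethyl member, -0.48 e. And the three carbons C7, C9 and C1? The two members are about the same in the charge on C7, the charge on C9 and the charge on C1, all at the transition state.

Where does the step end? The reaction energy in electronic energy between the separate, relaxed molecules of the two sides at ωB97M-V/def2-TZVP//B3LYP-D3(BJ)/def2-SVP in the gas phase for the 1,3-dioxolan-2-yl member, -17.7 kcal/mol, is higher than that for the difluoromethyl member, -20.4 kcal/mol. Finally, back to the barriers, and compare this with the gap you saw earlier: the barrier in electronic energy above the separated molecules at B3LYP-D3(BJ)/def2-SVP in the gas phase for the difluoromethyl member, 6.5 kcal/mol, and that for the 1,3-dioxolan-2-yl member, 7.1 kcal/mol, are about the same.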